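At the reactant end of the path each bond stands as drawn on the left of `CN(C)[C:3](=[S:6])[O:2][CH2:9]/[CH:7]=[CH:4]/c1cccc(Cl)c1>>CN(C)[C:3]([S:6][C@@H:4](c1cccc(Cl)c1)[CH:7]=[CH2:9])=[O:2]`. There C3 carries the dimethylamino group, a double bond to S6 and a single bond to O2. O2 is joined to the methylene carbon C9, C9 to C7, and a double bond links C7 to C4, which bears the chlorophenyl ring. On the right of the arrow, S6 links C3 to C4, O2 is double-bonded to C3, and C4 carries the chlorophenyl ring, a hydrogen and C7, which is double-bonded to the terminal carbon C9. As drawn, from left to right, this step is a [3,3] rearrangement of an O-allylic thiono compound to the S-allylic thiolo compound, drawn as one step.

S6-C4 forms and O2-C9 breaks. In the same step, C3-O2 rises to a double bond, C9-C7 rises to a double bond, S6-C3 drops to a single bond and C7-C4 drops to a single bond. The dimethylamino group and the chlorophenyl ring stay attached as drawn on both sides. The drawing settles which bonds change; the height of the path and the sequence of these changes are matters for the calculation.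

What follows is electronic energy at B3LYP-D3(BJ)/def2-SVP in the gas phase, with each barrier counted from the minimum at the reactant end of the path, wherever nothing else is named. Throughout, by bond order is meant the Wiberg bond order in the IAO basis. The two bonds to watch are S6-C4 and O2-C9. At 24% of the stretch of the path in which the bonds change, the electronic energy at B3LYP-D3(BJ)/def2-SVP in the gas phase is 26.2 kcal/mol above the minimum at the reactant end of the path, with S6-C4 at 2.68 Å (bond order 0.20), O2-C9 at 1.86 Å (0.49).

Where does the transition state lie? The transition state comes at 30% of the stretch of the path in which the bonds change. At the transition state the reacting atoms form a ring of six atoms, and its shape is a chair. Is this transition state early, central or late? Early or late is judged here by the bond orders: on average the two forming and breaking bonds have come 42% of their way at the transition state (early under 40%, late over 60%), which makes it central; the place on the way, in per cent of the stretch, is a second measure.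

How high is the barrier on this path? The calculation finds a barrier that comes to 26.6 kcal/mol in electronic energy above the minimum at the reactant end of the path at B3LYP-D3(BJ)/def2-SVP in the gas phase. Beside it stands a barrier that comes to 32.6 kcal/mol in electronic energy above the minimum at the reactant end of the path at ωB97M-V/def2-TZVP//B3LYP-D3(BJ)/def2-SVP in the gas phase.

Do S6-C4 and O2-C9 change together, or one after the other? Along the path S6-C4 lags behind O2-C9. The path runs in one stage. At what point of the stretch does each of the two bonds reach the midpoint of its change? O2-C9 reaches half of its change at 27% of the stretch of the path in which the bonds change, and S6-C4 reaches half of its change at 50% of that stretch.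

Then the atoms to look at are S6 and C4, and O2 and C9. At 99% of the stretch of the path in which the bonds change, the electronic energy at B3LYP-D3(BJ)/def2-SVP in the gas phase is 8.8 kcal/mol above the minimum at the reactant end of the path, with S6-C4 at 1.99 Å (bond order 0.86), O2-C9 at 2.64 Å (0.02). The path goes on beyond the point at 99% of that stretch: the energy there is still 14.7 kcal/mol above the minimum at the product end of the path. For the whole step the calculation gives a -5.9 kcal/mol reaction energy in electronic energy between the minima at the two ends of the path at B3LYP-D3(BJ)/def2-SVP in the gas phase.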